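Question: how high is the barrier for the addition of `CC(=O)[CH:3]=[N+:4]=[N-:1]` to `[CH2:5]=[C:7](C)[N+](=O)[O-]`, and what does that figure depend on?

Start with the drawn structures. In the diazo compound C3 bears an acetyl group and a hydrogen atom and is joined to N4, which carries the terminal N1. In the alkene C7 bears a methyl group and a nitro group, while C5 is a plain methylene end. The bond C3-C7 forms and the bond N1-C5 forms, giving the ring of `CC(=O)[C@H:3]1[N:4]=[N:1][CH2:5][C@:7]1(C)[N+](=O)[O-]`, and C7-C5 and C3-N4 each drop to a single bond. The reacting atoms make up a ring of five atoms at the saddle point, with the acetyl carbonyl group s-cis to the C3-N4 bond.

The forecaster reasoned that the acetyl group would drain electron density from C3 and make the diazo unit a poorer donor. It reasoned that the nitro group should make C5 the electrophilic end, so that joining C3 to C7 would be the less natural pairing. The forecaster expected the carbonyl oxygen to come near the nitro group and add some repulsion. The climb should therefore exceed that of a plain diazoalkane addition. For the reaction energy the forecaster argued that trading two pi bonds for two sigma bonds should release much energy, tempered by the lost conjugation between nitro group and alkene.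

A convention comes before any energy: unless something else is named, an energy here is an electronic energy at ωB97M-V/def2-TZVP on geometries from B3LYP-D3(BJ)/def2-SVP in the gas phase, and a barrier is counted from the separated molecules. The calculation finds an 18.0 kcal/mol barrier in electronic energy above the separated molecules at ωB97M-V/def2-TZVP//B3LYP-D3(BJ)/def2-SVP in the gas phase. On the height of the climb, the blind forecast of 20.0 kcal/mol for the barrier in electronic energy above the separated molecules at ωB97M-V/def2-TZVP//B3LYP-D3(BJ)/def2-SVP in the gas phase came out 2.0 kcal/mol too high, which counts as a hit. The blind forecast of -30.0 kcal/mol for the reaction energy in electronic energy between the separate, relaxed molecules of the two sides at ωB97M-V/def2-TZVP//B3LYP-D3(BJ)/def2-SVP in the gas phase came out 2.0 kcal/mol too low, which counts as a hit.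

Now the kind of energy. With vibrations included, going from electronic energy to electronic energy with zero-point energy at B3LYP-D3(BJ)/def2-SVP in the gas phase raises the barrier, counted from the separated molecules, by 1.7 kcal/mol. One kind further on, going from electronic energy to enthalpy at B3LYP-D3(BJ)/def2-SVP in the gas phase moves the barrier, counted from the separated molecules, by 0.8 kcal/mol, which counts as about the same. The free energy is the next kind, and here going from electronic energy to free energy (harmonic, 1 atm) at B3LYP-D3(BJ)/def2-SVP in the gas phase raises the barrier, counted from the separated molecules, by 15.8 kcal/mol. The treatment of low modes after Grimme gives each vibration an entropy between that of a harmonic oscillator and that of a free rotor, closer to the rotor the softer the vibration, while zero-point energy and enthalpy stay harmonic. With it in place, going from electronic energy to free energy (low modes after Grimme, 1 atm) at B3LYP-D3(BJ)/def2-SVP in the gas phase raises the barrier, counted from the separated molecules, by 15.7 kcal/mol. Changing the standard state leaves a 31.9 kcal/mol barrier in free energy (harmonic, 1 M) above the separated molecules at ωB97M-V/def2-TZVP//B3LYP-D3(BJ)/def2-SVP in the gas phase.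

Finally the starting point of the count. The two partners form a complex, and the same saddle point then stands as a 25.0 kcal/mol barrier in electronic energy above the complex of the two partners at ωB97M-V/def2-TZVP//B3LYP-D3(BJ)/def2-SVP in the gas phase. At the level of the geometries, counted from the complex of the two partners the barrier in electronic energy at B3LYP-D3(BJ)/def2-SVP in the gas phase is 10.3 kcal/mol higher than counted from the separated molecules. The depth of the complex is no sharp number here: in a double-zeta basis close partners borrow each other's basis functions, and that lowers both the complex and the transition state by a few kcal/mol against the separated molecules.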